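`C[C:5]#[CH:4].C1CC([S:6][OH:7])C1`

You have three bonds to deal with here, C4-H7, C5-S6 and O7-H7, and you read them off this reaction: `C[C:5]#[CH:4].C1CC([S:6][OH:7])C1>>C[C:5](=[CH2:4])[S@:6](C1CCC1)=[O:7]`. The step drawn here, read from left to right, is a syn addition of a sulfenic acid to an alkyne over five centres, giving the vinyl sulfoxide. What are the two molecules? `[CH:4]#[C:5]C` is propyne: C4 is the terminal alkyne carbon with its one hydrogen, and C5 carries the methyl group. `[OH:7][S:6]C1CCC1` is the sulfenic acid: S6 carries O7 and a carbon of a four-membered ring, and O7 carries H7. What happens to H7? O7-H7 breaks and C4-H7 forms, and H7 passes from O7 to C4. At C5, the C5-S6 bond forms. In the product, `[CH2:4]=[C:5](C)[S@@:6](=[O:7])C1CCC1`, C4-C5 is drawn double, S6-O7 has gone from single to double, C4 carries two hydrogens, C5 carries the methyl group and S6, and S6 is a stereocentre. The structures are the gas-phase ones throughout, and a solvent model is laid on them in single-point calculations; the level is B3LYP-D3(BJ)/def2-SVP throughout, and the kind of energy is electronic; barriers are heights above the separated molecules. This step's barrier stands at 7.6 kcal/mol in the gas phase and at 9.3 kcal/mol in a conductor-like polarizable continuum model of toluene; the shift with the change of medium is +1.7 kcal/mol. In the class as counted, 338 steps, the median of the shifts is +1.8 kcal/mol, and +1.4 kcal/mol to +2.1 kcal/mol is the span of eight in ten; this step, itself counted, lies within that span. When a further step of the class is taken up, add 1.8 kcal/mol to its barrier in the gas phase to estimate the one in the conductor-like model of toluene; the margin on that is 0.4 kcal/mol, the span's greatest distance from the median; the margin tells how well the one medium's barrier can stand in for the other's, nothing on the continuum model's accuracy. On the present step 7.6 kcal/mol plus 1.8 kcal/mol comes out at 9.4 kcal/mol, and the calculation in the conductor-like model of toluene has 9.3 kcal/mol, a distance of 0.1 kcal/mol, inside the margin; the barrier in the gas phase, left as it is, lies 1.7 kcal/mol from the value computed in the conductor-like model of toluene.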